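The bonds to make and break stand in the reaction itself, `C/[CH:9]=[CH:7]/[CH2:3][SiH2:5]c1cccnc1>>C[C@@H:9]([CH:7]=[CH2:3])[SiH2:5]c1cccnc1`: Si5-C9 forms and Si5-C3 breaks. As drawn, from left to right, this step is a 1,3-silyl shift of an allylsilane. Reactant and product are isomers, so no atom enters or leaves. In the reactant, the silicon atom Si5 carries two hydrogens, the methylene carbon C3 and a pyridine ring, attached through a ring carbon with one further ring carbon between it and the ring nitrogen. C3 is joined to C7, and C7 and C9 share the double bond of the chain. Each of these two alkene carbons bears one hydrogen. C9 also bears a methyl group, and that methyl group and C3 stand trans across the double bond as drawn. The four reacting atoms thus make an open chain, Si5, C3, C7, C9, with Si5 at one end and C9 at the other. The new bond Si5-C9 joins the two ends of that chain, and Si5-C3 is lost. C3-C7 rises to a double bond, and C7-C9 drops to a single bond. The silicon atom keeps its two hydrogens and its pyridine ring throughout, and the methyl group stays on C9. The product, `[CH2:3]=[CH:7][C@H:9](C)[SiH2:5]c1cccnc1`, has a terminal alkene, with C3 as its methylene end. C9 is now a saturated carbon bearing a hydrogen, the methyl group, Si5 and C7; these four different groups make it a stereocentre, drawn as one configuration. The geometries come from B3LYP-D3(BJ)/def2-SVP; the barriers, electronic energies in the gas phase, count from the reactant at its lowest located minimum. Between M06-2X/def2-TZVP and ωB97M-V/def2-TZVP this step's barrier moves by +1.2 kcal/mol: from 44.9 kcal/mol to 46.1 kcal/mol. In its class, 138 steps computed alike, the same change comes to +1.5 kcal/mol in the median and to between +1.1 kcal/mol and +2.0 kcal/mol in eight of ten: this step lies inside that span. What to allow for on a next step of this class computed alike: 0.5 kcal/mol around the barrier at M06-2X/def2-TZVP with the class's median added, as in eight of ten or more of these steps. On this step itself 44.9 kcal/mol with the median added gives 46.4 kcal/mol, 0.3 kcal/mol from the 46.1 kcal/mol at ωB97M-V/def2-TZVP: within that allowance; with nothing added the two barriers lie 1.2 kcal/mol apart; this step is one of the 138 steps counted.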